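`C[Si:3](C)(C)[N:5](CC#N)[CH:8]=[O:7]`

In the reactant, nitrogen N5 carries three groups, a trimethylsilyl group through Si3, a formyl group through C8 and a cyanomethyl group, while the carbonyl oxygen O7 stands on C8, one atom away from N5: `C[Si:3](C)(C)[N:5](CC#N)[CH:8]=[O:7]`. The product as drawn is `C[Si:3](C)(C)[O:7]/[CH:8]=[N:5]/CC#N`. As drawn, from left to right, this step is a 1,3-shift of a silyl group from nitrogen to oxygen.

The reactant is a formamide with silicon on its nitrogen. Its oxygen O7 is bonded to C8 alone, through a carbon-oxygen double bond, and N5 has three single bonds. The formyl carbon C8 bears one hydrogen, and the methylene carbon on N5 carries the cyano group. The product is a silyl imidate, in which O7 has two single bonds and N5 has a double bond to C8 and a single bond to the methylene carbon. N5, C8 and O7 make up a three-atom chain, with Si3 bonded to one end in the reactant and to the other end in the product. Si3 bears three methyl groups on each side. Si3-O7 is the new bond on the product side, and Si3-N5 is gone. N5-C8 rises to a double bond. C8-O7 drops to a single bond.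

The geometries come from B3LYP-D3(BJ)/def2-SVP and stay the same at both levels; by reaction energy is meant the difference between the reactant and the product, each at its lowest located minimum; the energies are electronic, in the gas phase. From B3LYP-D3(BJ)/def2-SVP to B3LYP-D3(BJ)/def2-TZVP this step's reaction energy goes from 4.1 kcal/mol to 1.8 kcal/mol; that is a shift of -2.3 kcal/mol. Within the class, over 198 counted steps, the median shift is -1.7 kcal/mol, with eight of ten between -2.3 kcal/mol and -1.5 kcal/mol; among those counted, this step lies at the lower end of that span. On a further step of the class, the class's rule gives that step's reaction energy at B3LYP-D3(BJ)/def2-TZVP as the one at B3LYP-D3(BJ)/def2-SVP less 1.7 kcal/mol; 0.6 kcal/mol is the margin, as far as that span reaches from the median; what the margin covers is the shift's spread among the counted steps, not the error of either level. This step by the rule: 4.1 kcal/mol less 1.7 kcal/mol comes to 2.4 kcal/mol; at B3LYP-D3(BJ)/def2-TZVP the calculation gives 1.8 kcal/mol; the two values lie 0.6 kcal/mol apart, inside the margin.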